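Which groups sit on or next to the reacting atoms? You can read that off the drawing: `FC(F)(F)c1ccc([N+:2](=[CH2:8])[CH-:9]/[CH:5]=[CH:6]\[CH3:3])cc1>>FC(F)(F)c1ccc([N:2]([CH3:8])/[CH:9]=[CH:5]\[CH:6]=[CH2:3])cc1`. The step drawn here, read from left to right, is a [1,6] shift of hydrogen from a methyl group, cis to the dipole on the far carbon of the vinyl group, to the methylene end of a vinyl azomethine ylide, giving an N-methyl-1-aminodiene.

Take the left-hand structure. N2 carries an aryl ring with a trifluoromethyl group para to the nitrogen, and N2 bears the formal positive charge. C9, the carbon next to it, bears the formal negative charge. C8 is a methylene end, double-bonded to N2. At the far end of the chain stands C3, a methyl carbon, and H3 is one of its three hydrogens.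

What stands on the right? You have a neutral molecule with no formal charge on any atom, the aminodiene, with a methyl group on N2 and a methylene end at C3.

How many atoms lie along the way? Count from the donating carbon: C3, C6, C5, C9, N2 and C8 make six atoms, and H3 goes from one end of that chain to the other.

Which bonds are new and which are gone? H3-C8 is the new bond, and H3-C3 is gone. N2-C8 drops to a single bond. C3-C6 rises to a double bond. C6-C5 drops to a single bond. C5-C9 rises to a double bond, drawn with N2 and C6 cis to each other.

Everything here is at B3LYP-D3(BJ)/def2-SVP in the gas phase, the geometries and harmonic frequencies too; in this class one molecule becomes another; the two reaction energies told here are taken between the reactant and the product, each at its lowest located minimum, as the product side's energy less the reactant side's; each species counts as an ideal gas at 1 atm, 298.15 K; what is called the entropy term is minus the temperature times the change of entropy: plus where entropy is lost, minus where it is gained. This step has an electronic reaction energy of -28.3 kcal/mol; in free energy it stands at -25.1 kcal/mol: a correction of +3.2 kcal/mol. Zero-point energy and thermal enthalpy give +1.1 kcal/mol of the correction, the entropy term +2.1 kcal/mol. Whatever the class, over 17,607 computed steps in which one molecule becomes another, the largest with 26 non-hydrogen atoms, the correction has a median of +0.1 kcal/mol, and four in five lie between -1.6 kcal/mol and +3.1 kcal/mol; where no class is known, the rule by the count of molecules adds nothing to the electronic reaction energy; keep a margin of 3.0 kcal/mol. Among 127 counted steps of this class the median correction is +1.4 kcal/mol; +0.3 kcal/mol to +2.5 kcal/mol holds four in five; this step lies over that range. For a further step of the class: add 1.4 kcal/mol to its electronic reaction energy to obtain the one in free energy; margin 1.1 kcal/mol, that range's farthest reach from its median, which covers at least four in five of the counted steps; it is the correction's spread that the margin measures: how accurate the reaction energy is at this level is another matter; a class whose margin is over half of its median (1.1 kcal/mol on 1.4 kcal/mol) settles the correction's sign in four cases of five and leaves its size between +0.3 kcal/mol and +2.5 kcal/mol: the sign carries over, the amount does not. This step by the count of molecules: -28.3 kcal/mol unchanged, against -25.1 kcal/mol from the calculation, a gap of 3.2 kcal/mol, outside the count's margin of 3.0 kcal/mol. By the class's rule the estimate is -28.3 kcal/mol plus 1.4 kcal/mol, or -26.9 kcal/mol: a gap of 1.8 kcal/mol to the computed -25.1 kcal/mol, outside that rule's margin of 1.1 kcal/mol; the nearer estimate is the class's.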